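In `F[Si:5](F)(F)[CH2:1]/[CH:7]=[CH:8]/c1ccccc1>>F[Si:5](F)(F)[C@H:8](c1ccccc1)[CH:7]=[CH2:1]`, Si5-C8 forms and Si5-C1 breaks. Along the same path, C1-C7 rises to a double bond and C7-C8 drops to a single bond. As drawn, from left to right, this step is a 1,3-silyl shift of an allylsilane. The trifluorosilyl group starts on the methylene carbon C1 and ends on C8, the carbon that bears the phenyl ring. One saddle point separates the two minima. How high is it? And which number is meant when its height is quoted, given that the kind of energy and the level of theory can both be changed?

Unless something else is named, an energy here is an electronic energy at ωB97M-V/def2-TZVP on geometries from B3LYP-D3(BJ)/def2-SVP in the gas phase, and a barrier is counted from the reactant at its lowest located minimum. On that footing, the step has a barrier in electronic energy above the reactant at its lowest located minimum at ωB97M-V/def2-TZVP//B3LYP-D3(BJ)/def2-SVP in the gas phase that comes to 47.5 kcal/mol. The kinds of energy come next, beginning from this bare electronic energy. With zero-point energy, the calculation arrives at a barrier in electronic energy with zero-point energy above the reactant at its lowest located minimum at ωB97M-V/def2-TZVP//B3LYP-D3(BJ)/def2-SVP in the gas phase that comes to 46.7 kcal/mol. For the level of the geometries, going from electronic energy to electronic energy with zero-point energy at B3LYP-D3(BJ)/def2-SVP in the gas phase moves the barrier, counted from the reactant at its lowest located minimum, by 0.8 kcal/mol, which counts as about the same. Enthalpy is the next kind, and here the step shows a barrier in enthalpy above the reactant at its lowest located minimum at ωB97M-V/def2-TZVP//B3LYP-D3(BJ)/def2-SVP in the gas phase that comes to 46.1 kcal/mol. Going from electronic energy to enthalpy at B3LYP-D3(BJ)/def2-SVP in the gas phase lowers the barrier, counted from the reactant at its lowest located minimum, by 1.4 kcal/mol. The free energy of activation is the difference in free energy between the saddle point and the reactant minimum, the quantity that enters the rate constant of transition-state theory. The harmonic treatment brings a barrier in free energy (harmonic, 1 atm) above the reactant at its lowest located minimum at ωB97M-V/def2-TZVP//B3LYP-D3(BJ)/def2-SVP in the gas phase that comes to 49.2 kcal/mol. Going from electronic energy to free energy (harmonic, 1 atm) at B3LYP-D3(BJ)/def2-SVP in the gas phase raises the barrier, counted from the reactant at its lowest located minimum, by 1.7 kcal/mol. Grimme's treatment of the low modes leads to a barrier in free energy (low modes after Grimme, 1 atm) above the reactant at its lowest located minimum at ωB97M-V/def2-TZVP//B3LYP-D3(BJ)/def2-SVP in the gas phase that comes to 48.1 kcal/mol. Going from electronic energy to free energy (low modes after Grimme, 1 atm) at B3LYP-D3(BJ)/def2-SVP in the gas phase moves the barrier, counted from the reactant at its lowest located minimum, by 0.6 kcal/mol, which counts as about the same. The standard state is the final choice, and the harmonic treatment then gives a barrier in free energy (harmonic, 1 M) above the reactant at its lowest located minimum at ωB97M-V/def2-TZVP//B3LYP-D3(BJ)/def2-SVP in the gas phase that comes to 49.2 kcal/mol. With the low modes after Grimme, the same choice gives a barrier in free energy (low modes after Grimme, 1 M) above the reactant at its lowest located minimum at ωB97M-V/def2-TZVP//B3LYP-D3(BJ)/def2-SVP in the gas phase that comes to 48.1 kcal/mol.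

The kind of energy now stays electronic, and the method changes on the same geometries. On the geometries optimised at B3LYP-D3(BJ)/def2-SVP, the saddle point's and those of the minima on both sides, the barrier in electronic energy above the reactant at its lowest located minimum in the gas phase comes to 47.2 kcal/mol at B3LYP-D3(BJ)/def2-SVP, 46.5 kcal/mol at M06-2X/6-311+G(d,p), 45.4 kcal/mol at PBE0-D3(BJ)/def2-TZVP, 48.9 kcal/mol at ωB97X-D/def2-TZVP and 47.5 kcal/mol at ωB97M-V/def2-TZVP. Against the level of the geometries, going from B3LYP-D3(BJ)/def2-SVP to M06-2X/6-311+G(d,p)//B3LYP-D3(BJ)/def2-SVP, in electronic energy in the gas phase, moves the barrier, counted from the reactant at its lowest located minimum, by 0.7 kcal/mol, which counts as about the same. Going from B3LYP-D3(BJ)/def2-SVP to PBE0-D3(BJ)/def2-TZVP//B3LYP-D3(BJ)/def2-SVP, in electronic energy in the gas phase, lowers the barrier, counted from the reactant at its lowest located minimum, by 1.8 kcal/mol. Going from B3LYP-D3(BJ)/def2-SVP to ωB97X-D/def2-TZVP//B3LYP-D3(BJ)/def2-SVP, in electronic energy in the gas phase, raises the barrier, counted from the reactant at its lowest located minimum, by 1.7 kcal/mol.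

What remains is where the step leads. The path ends at `[CH2:1]=[CH:7][C@@H:8](c1ccccc1)[Si:5](F)(F)F`, in which silicon is bonded to C8 and C1 is the methylene end of a vinyl group. The step carries a reaction energy of 5.5 kcal/mol in electronic energy between the minima at the two ends of the path at B3LYP-D3(BJ)/def2-SVP in the gas phase. It has a reaction energy of 4.9 kcal/mol in electronic energy between the minima at the two ends of the path at ωB97M-V/def2-TZVP//B3LYP-D3(BJ)/def2-SVP in the gas phase.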